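In `c1csc(/[CH:5]=[CH:7]/[CH:4]=[CH2:9])c1.C/[CH:1]=[CH:3]\C=O>>C[C@H:1]1[CH2:9][CH:4]=[CH:7][C@@H:5](c2cccs2)[C@H:3]1C=O`, a thiophene ring stands on C5, one end of the four-carbon chain C5, C7, C4 and C9, and C9 at the other end is a methylene end. In the second molecule, a methyl group stands on C1 and a formyl group on C3. The step drawn here, read from left to right, is a Diels-Alder reaction. C9-C1 forms and C5-C3 forms, so a new six-membered ring closes through C1, C9, C4, C7, C5 and C3. C4-C7 rises to a double bond. C9-C4 and C7-C5 each drop to a single bond, and so does C1-C3. The transition state is endo, with the formyl group s-cis to the reacting C1-C3 double bond. How high is the barrier of this step, and which number deserves that name once the kind of energy and the zero of the count are open to choice?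

Unless something else is named, barriers are counted from the separated molecules and given in electronic energy, in the gas phase, at ωB97M-V/def2-TZVP//B3LYP-D3(BJ)/def2-SVP. On that convention the step has a 17.2 kcal/mol barrier at ωB97M-V/def2-TZVP//B3LYP-D3(BJ)/def2-SVP in the gas phase, in electronic energy, above the separated molecules. The first correction to this bare figure is the zero-point term, which leaves the step with a 19.2 kcal/mol barrier at ωB97M-V/def2-TZVP//B3LYP-D3(BJ)/def2-SVP in the gas phase, in electronic energy with zero-point energy, above the separated molecules. Enthalpy comes next, with an 18.3 kcal/mol barrier at ωB97M-V/def2-TZVP//B3LYP-D3(BJ)/def2-SVP in the gas phase, in enthalpy, above the separated molecules. Free energy then enters in its harmonic form, with a 32.7 kcal/mol barrier at ωB97M-V/def2-TZVP//B3LYP-D3(BJ)/def2-SVP in the gas phase, in free energy (harmonic, 1 atm), above the separated molecules. The treatment of low modes after Grimme gives each vibration an entropy between that of a harmonic oscillator and that of a free rotor, closer to the rotor the softer the vibration, while zero-point energy and enthalpy stay harmonic. This treatment gives the step a 33.5 kcal/mol barrier at ωB97M-V/def2-TZVP//B3LYP-D3(BJ)/def2-SVP in the gas phase, in free energy (low modes after Grimme, 1 atm), above the separated molecules. The choice of standard state remains. The harmonic treatment now gives a 30.8 kcal/mol barrier at ωB97M-V/def2-TZVP//B3LYP-D3(BJ)/def2-SVP in the gas phase, in free energy (harmonic, 1 M), above the separated molecules. The treatment after Grimme gives a 31.6 kcal/mol barrier at ωB97M-V/def2-TZVP//B3LYP-D3(BJ)/def2-SVP in the gas phase, in free energy (low modes after Grimme, 1 M), above the separated molecules.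

From where is the barrier counted? The separated molecules are one starting point, and the complex of the two partners is another. Counted from the complex of the two partners the barrier in electronic energy at B3LYP-D3(BJ)/def2-SVP in the gas phase is 4.0 kcal/mol higher than counted from the separated molecules. Keep basis-set superposition in mind: with a double-zeta basis, partners that sit close use each other's basis functions, so the complex and the saddle point both come out a few kcal/mol too low relative to the separated molecules. The same saddle point carries a 20.0 kcal/mol barrier at ωB97M-V/def2-TZVP//B3LYP-D3(BJ)/def2-SVP in the gas phase, in electronic energy, above the complex of the two partners. The free energy with the low modes after Grimme stands at a 23.5 kcal/mol barrier at ωB97M-V/def2-TZVP//B3LYP-D3(BJ)/def2-SVP in the gas phase, in free energy (low modes after Grimme, 1 atm), above the complex of the two partners.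

What remains is where the step leads. The step has a -30.3 kcal/mol reaction energy at B3LYP-D3(BJ)/def2-SVP in the gas phase, in electronic energy, between the minima at the two ends of the path. The path shows a -36.7 kcal/mol reaction energy at ωB97M-V/def2-TZVP//B3LYP-D3(BJ)/def2-SVP in the gas phase, in electronic energy, between the minima at the two ends of the path.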